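`c1ccc(O/[CH:1]=[CH:6]/[CH2:5][O:8][CH:9]=[CH2:4])cc1`

Let us draw the ring of atoms in which the bonds change, and walk round it: C1, C6, C5, O8, C9, C4, and back to C1. That makes six atoms, and the calculation finds them arranged as a boat at the saddle point. Here is the whole step with its labels, `c1ccc(O/[CH:1]=[CH:6]/[CH2:5][O:8][CH:9]=[CH2:4])cc1>>c1ccc(O[C@@H:1]([CH2:4][CH:9]=[O:8])[CH:6]=[CH2:5])cc1`.

We read the changes off the drawing. C4 is the free methylene end of the vinyl ether and C1 is the alkene carbon that carries the phenoxy oxygen. C4-C1 forms. O8-C5 breaks. C9-O8 rises to a double bond, and so the aldehyde appears. C5-C6 rises to a double bond, which gives the new terminal vinyl group. C4-C9 drops to a single bond. C6-C1 drops to a single bond. The phenyl ring keeps every bond it has, and C1 ends with four different neighbours in `C=C[C@H](CC=O)Oc1ccccc1`.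

Now the question that we came to the board for: how high is the barrier? And once we have said a number, which number have we said? We need a convention before we write any energy down. For us, what follows is electronic energy at ωB97M-V/def2-TZVP on geometries from B3LYP-D3(BJ)/def2-SVP in the gas phase wherever nothing else is named, with each barrier counted from the reactant at its lowest located minimum.

With that fixed, the climb out of `C=COC/C=C/Oc1ccccc1` comes out as a barrier of 35.8 kcal/mol in electronic energy above the reactant at its lowest located minimum at ωB97M-V/def2-TZVP//B3LYP-D3(BJ)/def2-SVP in the gas phase.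

What do the other levels make of this same saddle point? We leave the geometries alone and go through them side by side: keeping the structures of the saddle point and of the minima on both sides as B3LYP-D3(BJ)/def2-SVP gave them, the barrier in electronic energy above the reactant at its lowest located minimum in the gas phase is 29.4 kcal/mol at B3LYP-D3(BJ)/def2-SVP, 27.2 kcal/mol at B3LYP-D3(BJ)/def2-TZVP, 36.5 kcal/mol at M06-2X/6-311+G(d,p), 37.1 kcal/mol at ωB97X-D/def2-SVP and 35.8 kcal/mol at ωB97M-V/def2-TZVP.

Next we set each one against the level that made the geometries. We begin with the change of basis set: set against B3LYP-D3(BJ)/def2-SVP, B3LYP-D3(BJ)/def2-TZVP//B3LYP-D3(BJ)/def2-SVP lowers the barrier, counted from the reactant at its lowest located minimum, by 2.1 kcal/mol, both in electronic energy in the gas phase. Turning to another functional, set against B3LYP-D3(BJ)/def2-SVP, M06-2X/6-311+G(d,p)//B3LYP-D3(BJ)/def2-SVP raises the barrier, counted from the reactant at its lowest located minimum, by 7.1 kcal/mol, both in electronic energy in the gas phase. And for the remaining comparison, set against B3LYP-D3(BJ)/def2-SVP, ωB97X-D/def2-SVP//B3LYP-D3(BJ)/def2-SVP raises the barrier, counted from the reactant at its lowest located minimum, by 7.7 kcal/mol, both in electronic energy in the gas phase.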